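In `CC(=O)O[B:3](OC(C)=O)[CH:4]1[CH:9]=[CH:2][CH:6]=[CH:7]1>>CC(=O)O[B:3](OC(C)=O)[CH:9]1[CH:4]=[CH:7][CH:6]=[CH:2]1`, the bond to be made is B3-C9 and the bond to be broken is B3-C4. The step drawn here, read from left to right, is a [1,5]-sigmatropic shift of a boryl group around a cyclopentadiene ring. The molecules on the two sides of this step are the same, though atoms have changed places: the step is degenerate. The reactant has a five-membered carbon ring of C4, C9, C2, C6 and C7. C4 is its one saturated ring carbon: it bears B3 and one hydrogen, and its ring neighbours are C9 and C7. C9-C2 and C6-C7 are drawn double, and C2-C6 is drawn single. B3 has three neighbours: C4 and two acetate groups, each bound to boron through one oxygen atom. C9, the carbon that receives boron, carries one hydrogen. In the product, B3 is bonded to C9, which is the new saturated ring carbon and bears one hydrogen beside boron, and C4 bears one hydrogen. C4-C7 rises to a double bond, and C2-C6 rises to a double bond. C9-C2 drops to a single bond, and C6-C7 drops to a single bond. The geometries come from B3LYP-D3(BJ)/def2-SVP; the barriers, electronic energies in the gas phase, count from the reactant at its lowest located minimum. Between B3LYP-D3(BJ)/def2-SVP and ωB97M-V/def2-TZVP this step's barrier moves by +0.3 kcal/mol: from 8.5 kcal/mol to 8.8 kcal/mol. In its class the 92 steps computed alike have a median move of -0.7 kcal/mol; between -2.2 kcal/mol and +0.2 kcal/mol fall eight of ten moves: this step lies over the upper end of that span. The median move of the class, -0.7 kcal/mol, falls short of the allowance in size, so the allowance weighs more; what carries over to a next step computed alike is the barrier at B3LYP-D3(BJ)/def2-SVP plus the class's median, with an allowance of 1.5 kcal/mol, as an estimate of the barrier at ωB97M-V/def2-TZVP: in the class itself that held for eight of ten or more of the steps. With no median added, this step's two barriers, 8.5 kcal/mol and 8.8 kcal/mol, are 0.3 kcal/mol apart; the class's median added gives a sum of 7.8 kcal/mol, 1.0 kcal/mol away: within the allowance; here the barrier at B3LYP-D3(BJ)/def2-SVP taken as it is lies nearer than the sum; the allowance is the longer of the span's two sides from the median, so a step beyond the end nearer the median can still lie within the allowance. The 92 steps counted do not include this step.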